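Student: How does this diazo compound add to this imine, and how hard is that step?

Tutor: Which of the two new bonds has come further when the molecules reach the top of the climb? Start with the drawing: `C[CH:4]=[N+:2]=[N-:7].C/[CH:9]=[N:3]/c1ccc([N+](=O)[O-])cc1>>C[C@@H:4]1[N:2]=[N:7][N:3](c2ccc([N+](=O)[O-])cc2)[C@@H:9]1C`.

The step drawn here, read from left to right, is a 1,3-dipolar cycloaddition of a diazo compound to an imine.

Partner A is `C[CH:4]=[N+:2]=[N-:7]`, which bears N2, C4 and N7, and partner B is `C/[CH:9]=[N:3]/c1ccc([N+](=O)[O-])cc1`, which bears N3 and C9. Look at the atoms in turn. C4 carries a methyl group and one hydrogen, and it is joined to N2, which is joined to the terminal N7. C9 also carries a methyl group, and it is double-bonded to N3, which bears a benzene ring with a nitro group. Two bonds form, C4-C9 and N7-N3, and they close a ring of five atoms. C4-N2 drops to a single bond, and so does C9-N3.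

So what does the saddle point look like? The optimised structure has lengths of 2.03 Å for C4-C9 and 2.38 Å for N7-N3 at the transition state. For comparison, the closed ring has a C4-C9 distance of 1.55 Å at the product end of the path and an N7-N3 distance of 1.37 Å.

How far has each new bond come? Charges are IAO charges and bond orders are Wiberg bond orders in the IAO basis, at B3LYP-D3(BJ)/def2-SVP. In the calculation, C4-C9 stands at 49% of its change in bond order at the transition state, and N7-N3 stands at 20% of its change in bond order. That answers your opening point directly: C4-C9 is further along than N7-N3 at the transition state. Along the path N7-N3 lags behind C4-C9. And the bonds that drop to single bonds? The computed structure has a C4-N2 bond order of 1.16 at the transition state and a C9-N3 bond order of 1.44. Where does this point lie along the way? The path has a single stage, and this is an early transition state.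

Which partner gives electrons on the way up? At the saddle point, partner A has given up 0.25 e of charge at the transition state, and partner B has taken up 0.25 e of charge at the transition state.

Now to the energies. Unless the sentence names something else, read every energy as enthalpy at ωB97M-V/def2-TZVP on geometries from B3LYP-D3(BJ)/def2-SVP in the gas phase and every barrier as measured from the separated molecules. Which pair of orbitals lies closer? Here, the gap from the HOMO of partner A to the LUMO of partner B at B3LYP-D3(BJ)/def2-SVP, 3.2 eV, is smaller than the gap from the HOMO of partner B to the LUMO of partner A at B3LYP-D3(BJ)/def2-SVP, 5.7 eV. What does it cost to bend each partner into shape? In the calculation, the electronic distortion energy of partner A at B3LYP-D3(BJ)/def2-SVP in the gas phase, 18.6 kcal/mol, is larger than that of partner B, 12.2 kcal/mol. And what do the bent partners get back from each other? They share an electronic interaction energy of -20.6 kcal/mol between the two distorted partners at the transition state at B3LYP-D3(BJ)/def2-SVP in the gas phase.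

How high, then, is the step? The calculation gives a barrier of 15.1 kcal/mol in enthalpy above the separated molecules at ωB97M-V/def2-TZVP//B3LYP-D3(BJ)/def2-SVP in the gas phase. And where does it end? The closed ring stands at a -26.7 kcal/mol reaction energy in enthalpy between the separate, relaxed molecules of the two sides at ωB97M-V/def2-TZVP//B3LYP-D3(BJ)/def2-SVP in the gas phase.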